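`C[C:1]#[N+:9][O-:6].COB(OC)[C:3]#[CH:2]>>COB(OC)[c:3]1[c:1](C)[n:9][o:6][cH:2]1`

`C[C:1]#[N+:9][O-:6].COC[C:3]#[CH:2]>>COC[c:3]1[c:1](C)[n:9][o:6][cH:2]1`

Each of the two reactions drawn here, read from left to right, is a 1,3-dipolar cycloaddition of a nitrile oxide to an alkyne.

One group separates the two structures: C3 of the alkyne carries a dimethoxyboryl group in the dimethoxyboryl member and a methoxymethyl group in the methoxymethyl member. The boron atom of the dimethoxyboryl group is bonded directly to C3 and carries two methoxy groups; the methylene carbon of the methoxymethyl group is bonded to C3 and carries one methoxy group. Everything else is common to the two reactions. The other alkyne carbon, C2, bears a hydrogen atom. The partner in both is the same nitrile oxide, with a methyl group on C1, a formal positive charge on N9 and a formal negative charge on O6. Two bonds form in each reaction: C1-C3 forms between the nitrile oxide carbon and the substituted alkyne carbon, and O6-C2 forms between the oxygen and the terminal alkyne carbon. No bond breaks as drawn; C1-N9 and C3-C2, drawn as triple bonds in the reactants, remain as ring bonds in the products. The changed group sits on an atom that gains a bond, C3. Each product is an isoxazole, a five-membered ring of C3, C1, N9, O6 and C2, with the methyl group on C1, the varied group on C3 and hydrogen on C2.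

Gaps of 1.0 kcal/mol or less are left uncalled; all barriers here are electronic energies in the gas phase; either member's barrier starts from the separated molecules; each structure is the one optimised at B3LYP-D3(BJ)/def2-SVP, whatever the level of its energy. At B3LYP-D3(BJ)/def2-SVP one finds a barrier of 8.3 kcal/mol for the dimethoxyboryl member and of 9.0 kcal/mol for the methoxymethyl member; with 0.7 kcal/mol between the two, the barriers are too close to call. The barriers at ωB97M-V/def2-TZVP are 11.9 kcal/mol for the dimethoxyboryl member and 14.0 kcal/mol for the methoxymethyl member, a gap of 2.1 kcal/mol with the dimethoxyboryl member as the lower. The dimethoxyboryl member's barrier moves by +3.6 kcal/mol from B3LYP-D3(BJ)/def2-SVP to ωB97M-V/def2-TZVP, the methoxymethyl member's by +5.0 kcal/mol; with its sign, as the methoxymethyl member's barrier less the dimethoxyboryl member's, the gap reads +0.7 kcal/mol and then +2.1 kcal/mol: a move of 1.4 kcal/mol. Over 182 counted pairs, made of 139 reactions of this class, a barrier's move has a median size of 4.2 kcal/mol, a gap's move one of 0.3 kcal/mol, and eight of ten gaps move by no more than 0.8 kcal/mol; the order that is called at B3LYP-D3(BJ)/def2-SVP, in 99 pairs, stands at ωB97M-V/def2-TZVP in 88, is turned round in none and is too close to call in 11; this pair is one of those counted. When a further pair of the class is taken up, what the gap is at B3LYP-D3(BJ)/def2-SVP serves as the estimate at ωB97M-V/def2-TZVP, and eight of ten stay within 0.8 kcal/mol of that; a barrier by itself moves by 4.2 kcal/mol in the median, at least twice as far as a gap (0.3 kcal/mol); the 0.8 kcal/mol comes from the spread of the gaps' moves and says nothing of the error of either level. This pair's gap moves by 1.4 kcal/mol, beyond the allowance of 0.8 kcal/mol; and an order that cannot be called at B3LYP-D3(BJ)/def2-SVP is called at ωB97M-V/def2-TZVP: the lower barrier is the dimethoxyboryl member's.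

How often such an estimate holds was counted on some computed cases of the class; for further cases it may hold less often.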